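Let us begin with what we have on the board: `CCO[C:6](/[CH:10]=[CH:1]\[CH:2]=[CH2:7])=[CH:3]/[CH:8]=[CH2:9]>>CCO[C:6]1=[CH:10]/[CH:1]=[CH:2]\[CH2:7][CH2:9]/[CH:8]=[CH:3]\1`. The chain holds four double bonds in a row. The ethoxy group sits on C6, in the interior of the chain, with C10 and C3 as its neighbours, and the two reacting ends, C7 and C9, are plain methylene ends that carry no substituent. Reading across the arrow, C7-C9 forms. C7-C2, C1-C10, C6-C3 and C8-C9 drop to a single bond, and C2-C1, C10-C6 and C3-C8 rise to a double bond. The product is an eight-membered ring that carries the ethoxy group.

The step drawn here, read from left to right, is an 8 pi electrocyclic ring closure of an octatetraene. The barrier is counted from the lowest conformer of the tetraene; the reactant end of the computed path is a coiled form of the chain that lies above that conformer, so a height counted from that end is smaller and is not the barrier of the reaction.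

What do we mean, then, when we say "the barrier" of this step? How high is the saddle point, and how far does that height move when we change the kind of energy or the level? We need one convention before we write anything down: unless the sentence names something else, read every energy as electronic energy at ωB97M-V/def2-TZVP on geometries from B3LYP-D3(BJ)/def2-SVP in the gas phase and every barrier as measured from the reactant at its lowest located minimum. On that footing the calculation gives an 18.2 kcal/mol barrier in electronic energy above the reactant at its lowest located minimum at ωB97M-V/def2-TZVP//B3LYP-D3(BJ)/def2-SVP in the gas phase.

Now the kinds of energy, starting from the bare electronic energy that we have just written down. The zero-point term comes first, and with it we write an 18.6 kcal/mol barrier in electronic energy with zero-point energy above the reactant at its lowest located minimum at ωB97M-V/def2-TZVP//B3LYP-D3(BJ)/def2-SVP in the gas phase. Set beside that, at B3LYP-D3(BJ)/def2-SVP in the gas phase, electronic energy with zero-point energy in place of electronic energy moves the barrier, counted from the reactant at its lowest located minimum, by 0.4 kcal/mol: the two values count as about the same. Enthalpy is next on the board, with a 17.6 kcal/mol barrier in enthalpy above the reactant at its lowest located minimum at ωB97M-V/def2-TZVP//B3LYP-D3(BJ)/def2-SVP in the gas phase. Alongside it, at B3LYP-D3(BJ)/def2-SVP in the gas phase, enthalpy in place of electronic energy moves the barrier, counted from the reactant at its lowest located minimum, by 0.6 kcal/mol: the two values count as about the same. Free energy then stands as a 20.3 kcal/mol barrier in free energy (harmonic, 1 atm) above the reactant at its lowest located minimum at ωB97M-V/def2-TZVP//B3LYP-D3(BJ)/def2-SVP in the gas phase. Beside that we note that at B3LYP-D3(BJ)/def2-SVP in the gas phase, free energy (harmonic, 1 atm) in place of electronic energy raises the barrier, counted from the reactant at its lowest located minimum, by 2.1 kcal/mol. We turn to the low modes, and here we have a 20.0 kcal/mol barrier in free energy (low modes after Grimme, 1 atm) above the reactant at its lowest located minimum at ωB97M-V/def2-TZVP//B3LYP-D3(BJ)/def2-SVP in the gas phase. Alongside it, at B3LYP-D3(BJ)/def2-SVP in the gas phase, free energy (low modes after Grimme, 1 atm) in place of electronic energy raises the barrier, counted from the reactant at its lowest located minimum, by 1.8 kcal/mol.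

The standard state of a free energy for a dissolved species is the agreed concentration at which that species is taken to stand. On that footing we write a 20.3 kcal/mol barrier in free energy (harmonic, 1 M) above the reactant at its lowest located minimum at ωB97M-V/def2-TZVP//B3LYP-D3(BJ)/def2-SVP in the gas phase. With the low modes treated as before, we have a 20.0 kcal/mol barrier in free energy (low modes after Grimme, 1 M) above the reactant at its lowest located minimum at ωB97M-V/def2-TZVP//B3LYP-D3(BJ)/def2-SVP in the gas phase.

Now we hold the structures still and change the level. Level after level on the same structures (the saddle point and the minima on both sides, from B3LYP-D3(BJ)/def2-SVP), the barrier in electronic energy above the reactant at its lowest located minimum in the gas phase reads 14.8 kcal/mol at B3LYP-D3(BJ)/def2-SVP, 17.2 kcal/mol at B3LYP/6-31G(d), 16.0 kcal/mol at M06-2X/6-31G(d), 17.6 kcal/mol at ωB97X-D/def2-TZVP and 18.2 kcal/mol at ωB97M-V/def2-TZVP. We put three shifts next to that row. First, going from B3LYP-D3(BJ)/def2-SVP to B3LYP/6-31G(d)//B3LYP-D3(BJ)/def2-SVP, in electronic energy in the gas phase, raises the barrier, counted from the reactant at its lowest located minimum, by 2.4 kcal/mol. Next, going from B3LYP-D3(BJ)/def2-SVP to M06-2X/6-31G(d)//B3LYP-D3(BJ)/def2-SVP, in electronic energy in the gas phase, raises the barrier, counted from the reactant at its lowest located minimum, by 1.2 kcal/mol. Then, going from B3LYP-D3(BJ)/def2-SVP to ωB97X-D/def2-TZVP//B3LYP-D3(BJ)/def2-SVP, in electronic energy in the gas phase, raises the barrier, counted from the reactant at its lowest located minimum, by 2.8 kcal/mol.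

Where does the step lead? The step shows a -21.2 kcal/mol reaction energy in electronic energy between the minima at the two ends of the path at B3LYP-D3(BJ)/def2-SVP in the gas phase. It also shows a -23.3 kcal/mol reaction energy in electronic energy between the minima at the two ends of the path at ωB97M-V/def2-TZVP//B3LYP-D3(BJ)/def2-SVP in the gas phase.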